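`[H]/[N:8]=[C:4](\C)C[NH:7][C:2](=O)O`

A methyl group and a methylene group sit on C4 in `[H]/[N:8]=[C:4](\C)C[NH:7][C:2](=O)O>>C[C@@:4]1([NH:8][C:2](=O)O)C[NH:7]1`, and a double bond joins C4 to N8, an imine nitrogen that bears one hydrogen. The methylene carbon links C4 to N7, a secondary nitrogen that also bears one hydrogen. N7 carries C2, the carbon of a carbamic acid group, and C2 bears a carbonyl oxygen and a hydroxyl group. Its class: steps of two public data sets, computed anew, in which bonds between the same elements form, break and change their order in the same pattern. The reactant is an open-chain imine, and C4 and the methylene carbon lie between its two nitrogens. In the step, C2 changes nitrogen, passing from N7 to N8 with its carbonyl oxygen and hydroxyl group still attached. The N7-C2 bond breaks. The C2-N8 bond forms. N7 also gains a new partner in C4: the N7-C4 bond forms. The C4-N8 bond drops to a single bond. At the saddle point the reacting atoms make up a ring of four atoms, N7, C4, N8 and C2. The drawn structures show no hydrogen changing place: N7 and N8 each bear one hydrogen on both sides of the arrow. The methyl group stays on C4, and the methylene carbon keeps its two hydrogens. New in the product `C[C@@:4]1([NH:8][C:2](=O)O)C[NH:7]1` is a three-membered aziridine ring of C4, the methylene carbon and N7. Outside that ring, N7 bears its hydrogen, while C4 bears the methyl group and N8, and N8 now carries the carbamic acid group. C4 is drawn as a stereocentre.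

Geometries from B3LYP-D3(BJ)/def2-SVP; on them electronic energies in the gas phase, barriers from the minimum at the reactant end of the path. 69.3 kcal/mol at B3LYP/def2-SVP, 69.2 kcal/mol at B3LYP-D3(BJ)/def2-SVP: this step's barrier moves by -0.1 kcal/mol between the two. Its class, 101 steps computed alike, has a median of -0.6 kcal/mol for that change, with eight of ten from -1.7 kcal/mol to +0.2 kcal/mol: this step lies inside that span. Add the class's median to a barrier at B3LYP/def2-SVP: in eight of ten or more of these steps the sum lay within 1.1 kcal/mol of the barrier at B3LYP-D3(BJ)/def2-SVP; on a next step of the class allow for as much. For this step the sum is 68.7 kcal/mol and the barrier at B3LYP-D3(BJ)/def2-SVP 69.2 kcal/mol: 0.5 kcal/mol apart, within the allowance; with nothing added the two barriers lie 0.1 kcal/mol apart; this step is itself among the 101 steps counted.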